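When I plan with a ring like this, I start by looking at what sits where. In the six-membered ring of `O=c1o[cH:1][cH:2][cH:7][cH:3]1`, C1 is next to the ring oxygen and C3 is next to the ring's carbonyl carbon. The four ring carbons run C1, C2, C7, C3, and each carries one hydrogen. In the partner `O=C[C:8](Br)=[CH2:9]`, C8 carries a bromine atom and a carbonyl group, while C9 is a plain methylene end.

Now the whole change as drawn: `O=c1o[cH:1][cH:2][cH:7][cH:3]1.O=C[C:8](Br)=[CH2:9]>>O=C[C@@:8]1(Br)[C@@H:1]2OC(=O)[C@@H:3]([CH:7]=[CH:2]2)[CH2:9]1`. As drawn, from left to right, this step is a Diels-Alder reaction of a 2-pyrone with an alkene.

Two bonds form, C3-C9 and C1-C8. In the drawn product, C7-C2 rises to a double bond, while C2-C1, C3-C7 and C9-C8 each drop to a single bond. The ring oxygen and the carbonyl carbon end up as a bridge between C1 and C3, and the bromine atom and the carbonyl group stay on C8.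

The saddle point and the minima on both sides were optimised at B3LYP-D3(BJ)/def2-SVP, and every other level here is a single point on those geometries. The saddle point has the s-cis shape: the non-reacting carbonyl group on C8 has its oxygen on the same side of its bond to C8 as the double bond C9-C8.

If I want to quote a barrier for this step, how much does the number depend on the level I read it at? What does a bigger basis set do to it, and what does the other level do? How high is the barrier at each one?

What follows is electronic energy at B3LYP-D3(BJ)/def2-SVP in the gas phase, with each barrier counted from the separated molecules, wherever nothing else is named. Starting with the basis set, going from B3LYP-D3(BJ)/def2-SVP to B3LYP-D3(BJ)/def2-TZVP//B3LYP-D3(BJ)/def2-SVP, in electronic energy in the gas phase, raises the barrier, counted from the separated molecules, by 4.6 kcal/mol. Changing the functional as well, going from B3LYP-D3(BJ)/def2-SVP to ωB97M-V/def2-TZVP//B3LYP-D3(BJ)/def2-SVP, in electronic energy in the gas phase, raises the barrier, counted from the separated molecules, by 6.0 kcal/mol.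

For the barriers themselves, with the saddle point and the minima on both sides kept as optimised at B3LYP-D3(BJ)/def2-SVP, the barrier in electronic energy above the separated molecules in the gas phase comes to 11.9 kcal/mol at B3LYP-D3(BJ)/def2-SVP, 16.5 kcal/mol at B3LYP-D3(BJ)/def2-TZVP and 17.9 kcal/mol at ωB97M-V/def2-TZVP.

Next comes the step as a whole, from the two reactants to the bridged product. The geometry's own level gives a -24.1 kcal/mol reaction energy at B3LYP-D3(BJ)/def2-SVP in the gas phase, in electronic energy, between the separate, relaxed molecules of the two sides. The second level has a -17.3 kcal/mol reaction energy at B3LYP-D3(BJ)/def2-TZVP//B3LYP-D3(BJ)/def2-SVP in the gas phase, in electronic energy, between the separate, relaxed molecules of the two sides. The third level has a -28.7 kcal/mol reaction energy at ωB97M-V/def2-TZVP//B3LYP-D3(BJ)/def2-SVP in the gas phase, in electronic energy, between the separate, relaxed molecules of the two sides.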